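What could the forecaster see, and what was hidden from it? It saw two drawn molecules, the product, and the list of bonds that change; it saw no energy, no length, no bond order. To name the molecules: partner A is `[CH2:1]=[C:5]=[CH:6]C`, which bears C1, H6, C5 and C6, and partner B is `O=[C:8]=[O:2]`, which bears O2 and C8. The whole step, with its labels, is `C[CH:6]=[C:5]=[CH2:1].O=[C:8]=[O:2]>>C[C:6]#[C:5][CH2:1][C:8](=O)[OH:2]`.

What can anyone read off these drawings? C1-C8 forms and joins the two molecules. O2-H6 forms as well, and C6-H6 breaks, so H6 moves from carbon to oxygen. The atoms C1, C5, C6, H6, O2 and C8 are the ones that take part. In the product C5 and C6 share a triple bond, C1-C5 and O2-C8 have dropped from double to single bonds, and C8 sits in a carboxylic acid group.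

From here on the forecaster had only its own reasoning. The forecaster pictured partner B as a weak taker of the migrating hydrogen, and it thought that the carbon of that molecule would attract the attacking carbon only weakly. It reasoned that partner B should have to bend on its way to the carboxyl group, and that this bending should cost energy. The forecaster mistook H6 for an ordinary vinylic hydrogen that should have no special readiness to move; it is in fact allenic, with a much weaker C-H bond. It thought that trading the two cumulated double bonds for a triple bond and a single bond would leave the energy roughly even, so that the product should give no pull on the barrier. On those grounds the forecaster expected a slow thermal step. For the geometry, the forecaster assumed that the transfer of hydrogen would have gone some way while the new carbon-carbon bond should still be long. The forecaster argued that making and breaking would be about equally under way, and it concluded that the saddle point should lie in the middle of the path.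

What has to be known to test the geometry? The length of the new carbon-carbon bond comes into question at once. The optimised saddle point, whose reacting atoms form a ring of six, has a C1-C8 distance of 1.85 Å at the transition state. On this carbon-carbon contact, the forecast of 2.05 Å for C1-C8 is 0.20 Å longer than the calculated value. What about the hydrogen on its way to oxygen? The same structure has an O2-H6 distance of 1.41 Å, beside a C6-H6 distance of 1.28 Å. The forecast of 1.30 Å for O2-H6 is 0.11 Å shorter than the calculated value and counts as a hit.

Which atoms move when the system crosses the top? The saddle point carries a single imaginary frequency of 1175i cm-1. Within that mode, O2-H6 makes up 54% of the stretching of the three forming and breaking bonds in the imaginary mode, and C6-H6 makes up 42% of the stretching of the three forming and breaking bonds in the imaginary mode.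

Lengths alone do not tell how far a bond has come, and a second measure is needed. For what comes next, the bond orders are of Wiberg's kind, in the IAO basis and the charges are IAO charges, at B3LYP-D3(BJ)/def2-SVP. By that measure C1-C8 has covered 59% of the way to its product bond order at the transition state, and O2-H6 has covered 38% of the way to its product bond order. For the bond that breaks, C6-H6 has covered 49% of the way to its product bond order. Over the whole set, the three forming and breaking bonds have made 49% of their change in bond order on average. As to where the saddle point lies on the path, the blind forecast that the transition state would be central holds: the saddle point is central.

What does it cost to bring each molecule into the form it has at the top? An energy needs its convention: the level is ωB97M-V/def2-TZVP//B3LYP-D3(BJ)/def2-SVP in the gas phase and the energies are given in electronic energy, unless something else is named; a barrier is counted from the complex of the two partners. In the calculation, the electronic distortion energy of partner B at B3LYP-D3(BJ)/def2-SVP in the gas phase, 34.1 kcal/mol, is smaller than that of partner A, 43.1 kcal/mol. Against these costs stands an electronic interaction energy of -34.9 kcal/mol between the two distorted partners at the transition state at B3LYP-D3(BJ)/def2-SVP in the gas phase.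

How high, then, is the climb from the complex? The computed path has a barrier in electronic energy above the complex of the two partners at ωB97M-V/def2-TZVP//B3LYP-D3(BJ)/def2-SVP in the gas phase that comes to 49.5 kcal/mol. Regarding that height, the blind forecast of 45.0 kcal/mol for the barrier in electronic energy above the complex of the two partners at ωB97M-V/def2-TZVP//B3LYP-D3(BJ)/def2-SVP in the gas phase lies 4.5 kcal/mol under the calculated value.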